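How close can somebody come to this barrier and this transition state with only the structures to go on?

Start with what the forecaster could see, and what not. It saw the two structures, the bonds that change, the level, the medium and what was asked, and it saw no number of the calculation. The reaction as drawn is `Clc1ccc(/[CH:6]=[S+:8]/[O-:3])cc1.FC(F)(F)[C:2]#[CH:7]>>FC(F)(F)[C:2]1=[CH:7][C@H:6](c2ccc(Cl)cc2)[S:8][O:3]1`. The step drawn here, read from left to right, is a 1,3-dipolar cycloaddition of a sulfine (a thiocarbonyl oxide) to an alkyne. Partner A is `[O-:3]/[S+:8]=[CH:6]/c1ccc(Cl)cc1`, which bears O3, C6 and S8, and partner B is `[CH:7]#[C:2]C(F)(F)F`, which bears C2 and C7.

Read the structures from left to right. C6 carries the chlorine-bearing aryl ring and is drawn with a double bond to S8, and S8 bears O3. C2 carries the trifluoromethyl group and is drawn with a triple bond to C7. The bonds C6-C7 and O3-C2 form, so C6, C7, C2, O3 and S8 close a five-membered ring. In the same step C6-S8 drops to a single bond, and C7-C2 is drawn as a double bond in the ring.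

From these structures the forecaster reasoned that the trifluoromethyl group would lower the empty orbitals of the alkyne. It reasoned that this would make the alkyne a good partner for the oxygen end of the dipole. The forecaster thought that the aryl group would delocalise the frontier orbitals of the dipole and leave the sulfine carbon as the softer terminus. It concluded that C6-C7 would be the shorter contact at the transition state and that O3-C2 would stay noticeably longer. The forecaster argued that the trifluoromethyl group on C2 would resist approach at that end. For the barrier, the forecaster judged that the alkyne would be a stiff partner and that the sulfine would be a fairly stabilised dipole. It expected a moderate electronic barrier from these two points. It reasoned that bringing two molecules together would add an entropic cost and would carry the free-energy barrier upward. The forecaster pictured the alkyne as only partly bent and concluded that the transition state would sit centrally between reactants and product.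

Now to the saddle point itself. The calculation finds a single imaginary frequency of 430i cm-1 there, and the path runs in one stage. At the transition state the reacting atoms form a ring of five atoms. Take the carbon-carbon contact, where the optimised structure has C6-C7 at 2.25 Å at the transition state. The forecast of 2.20 Å for C6-C7 was 0.05 Å too short, which counts as a hit. On the oxygen side the structure has O3-C2 at 2.09 Å. The forecast of 2.40 Å for O3-C2 was 0.31 Å too long. For scale, the closed ring has C6-C7 at 1.51 Å at the product end of the path and O3-C2 at 1.35 Å.

What does it cost to reach this structure? The level is M06-2X/def2-TZVP//B3LYP-D3(BJ)/def2-SVP in the gas phase and the energies are given in free energy (low modes after Grimme, 1 atm), unless something else is named; a barrier is counted from the separated molecules. The electronic energy comes apart into two distortions and one interaction: the 9.6 kcal/mol of electronic energy to distort partner A, the 9.7 kcal/mol of electronic energy to distort partner B and the electronic interaction energy of -11.0 kcal/mol between them add up to the barrier of 8.3 kcal/mol in electronic energy above the separated molecules at B3LYP-D3(BJ)/def2-SVP in the gas phase. The frontier orbitals offer another view: the gap from the HOMO of partner A to the LUMO of partner B at B3LYP-D3(BJ)/def2-SVP, 6.0 eV, and the gap from the HOMO of partner B to the LUMO of partner A at B3LYP-D3(BJ)/def2-SVP, 6.1 eV, are about the same. Over the whole step the calculation has a reaction energy of -37.4 kcal/mol in free energy (low modes after Grimme, 1 atm) between the separate, relaxed molecules of the two sides at M06-2X/def2-TZVP//B3LYP-D3(BJ)/def2-SVP in the gas phase. Now the climb in free energy: with the saddle point and the minima on both sides kept as optimised at B3LYP-D3(BJ)/def2-SVP, the barrier in free energy (low modes after Grimme, 1 atm) above the separated molecules in the gas phase comes to 22.5 kcal/mol at B3LYP-D3(BJ)/def2-SVP, 29.3 kcal/mol at B3LYP/6-31G(d), 22.5 kcal/mol at B3LYP-D3(BJ)/6-31G(d), 24.7 kcal/mol at M06-2X/6-31G(d) and 32.0 kcal/mol at M06-2X/def2-TZVP. The blind forecast of 25.0 kcal/mol for the barrier in free energy (low modes after Grimme, 1 atm) above the separated molecules at M06-2X/def2-TZVP//B3LYP-D3(BJ)/def2-SVP in the gas phase was 7.0 kcal/mol too low.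

What remains is the look of the transition state. The charges are IAO charges and the bond orders are of Wiberg's kind, in the IAO basis, at B3LYP-D3(BJ)/def2-SVP. The two forming bonds show a C6-C7 bond order of 0.32 at the transition state and an O3-C2 bond order of 0.30. The other bonds of the ring stand at a C6-S8 bond order of 1.30, a C7-C2 bond order of 2.50 and an O3-S8 bond order of 1.16. Between the two molecules, partner A has given up 0.03 e of charge at the transition state, and partner B has taken up 0.03 e of charge at the transition state. Measured against the product, C6-C7 has covered 31% of the way to its product bond order at the transition state, and O3-C2 has covered 27% of the way to its product bond order. On average the two forming bonds stand at 29% of their change in bond order. The blind forecast that the transition state would be central does not hold: the transition state is early.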